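`C[C:7](C)=[S+:5][O-:3].COC(=O)[C:1](OC(C)=O)=[CH2:4]>>COC(=O)[C@@:1]1(OC(C)=O)[O:3][S:5][C:7](C)(C)[CH2:4]1`

`C[C:7](C)=[S+:5][O-:3].CC[C:1](C(=O)OC)=[CH2:4]>>CC[C@:1]1(C(=O)OC)[O:3][S:5][C:7](C)(C)[CH2:4]1`

Read from left to right, both reactions drawn here are of one class: each is a 1,3-dipolar cycloaddition of a sulfine (a thiocarbonyl oxide) to an alkene.

What stays the same in both reactions is the sulfine and the way it joins the alkene. The sulfine has two methyl groups on C7. C7 is double-bonded to S5, and S5 holds O3, with a plus charge drawn on S5 and a minus charge on O3. Each alkene has a bare methylene end, C4, double-bonded to C1, and C1 carries a methyl ester group through its carbonyl carbon.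

Anyone used to drawing ring closures can mark the changes straight away. Two new bonds form in both reactions: C7-C4 joins the sulfine carbon to the methylene end, and O3-C1 joins the sulfine oxygen to the inner alkene carbon. As drawn, no bond breaks outright. C7-S5 drops to a single bond, and C4-C1 drops to a single bond.

The one group that is changed stands on C1, an atom that gains a bond. In the acetoxy member it is an acetoxy group, bound to C1 through its oxygen. In the ethyl member it is an ethyl group, bound to C1 through its methylene carbon.

Each product is a neutral, saturated ring of five atoms, running O3, S5, C7, C4, C1. The two methyl groups remain on C7, and C1 ends up carrying O3, C4, the ester group and the acetoxy or ethyl group of its member.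

Which barrier is the lower is said only for gaps over 1.0 kcal/mol; one set of geometries, from B3LYP-D3(BJ)/def2-SVP, serves both levels; a barrier means, for both members, the height above the separated molecules; electronic energy and the gas phase hold for every barrier here. Each member's transition state is the exo one; the endo paths are not compared here.

At B3LYP-D3(BJ)/def2-SVP the calculation gives 7.7 kcal/mol for the acetoxy member and 7.1 kcal/mol for the ethyl member, a gap of 0.6 kcal/mol: too close to call.

For the acetoxy member the barrier at B3LYP-D3(BJ)/def2-TZVP is 17.6 kcal/mol, for the ethyl member it is 16.4 kcal/mol; between the two lies a gap of 1.2 kcal/mol, the ethyl member being the lower.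

With the change of level the acetoxy member's barrier moves by +9.9 kcal/mol and the ethyl member's by +9.3 kcal/mol; the gap, the ethyl member's barrier less the acetoxy member's, goes from -0.6 kcal/mol to -1.2 kcal/mol: a move of 0.6 kcal/mol.

Over 436 counted pairs, made of 356 reactions of this class, the same change of level moves a barrier by 9.1 kcal/mol in the median and a pair's gap by 0.9 kcal/mol, sizes without sign; eight of ten gaps move by 1.5 kcal/mol or less; among the 297 pairs with a called gap at B3LYP-D3(BJ)/def2-SVP the order is the same at B3LYP-D3(BJ)/def2-TZVP for 243, the other way round for none and too close to call for 54; this pair is among those counted.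

Should a further pair of this class come up, the gap at B3LYP-D3(BJ)/def2-TZVP is usually found within 1.5 kcal/mol of the gap at B3LYP-D3(BJ)/def2-SVP; against a gap's 0.9 kcal/mol, a barrier's own median move is 9.1 kcal/mol: twice as much or more; these numbers leave aside how near either level comes to the truth.

Here the gap moves by 0.6 kcal/mol and so lies within the 1.5 kcal/mol that eight of ten keep; at B3LYP-D3(BJ)/def2-SVP the two are too close to call; at B3LYP-D3(BJ)/def2-TZVP the ethyl member has the lower barrier.

How often such an estimate holds was counted on some computed cases of the class; for further cases it may hold less often.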